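The bonds to make and break in `COC[C:9](=[CH2:5])[CH2:4][B-:7](F)(F)[N+:6](C)=[CH2:1]>>COC[C:9]([CH2:5][CH2:1][N:6](C)[B:7](F)F)=[CH2:4]` are C5-C1, which forms, and C4-B7, which breaks. As drawn, from left to right, this step is a transfer of the allyl group from boron to the imine carbon within the adduct of an allylborane with an imine, over a ring of six, giving an aminoborane. In the reactant, B7 carries two fluorines, C4 and N6, with a formal negative charge on boron and a formal positive charge on N6, and C1 is a methylene end double-bonded to N6. C5 is the methylene end of the double bond to C9, and C9 also carries the methoxymethyl group. Reading across to the product, C9-C4 rises to a double bond, C5-C9 drops to a single bond, and N6-C1 drops to a single bond. Boron stays bonded to N6 and keeps both fluorines, and the formal charges are gone. At the saddle point the reacting atoms form a ring of six atoms, in a boat. How high does that saddle point stand above the reactant? How does the figure move from one kind of energy to the next? From which zero is it counted?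

Here the level is ωB97M-V/def2-TZVP//B3LYP-D3(BJ)/def2-SVP in the gas phase, energies are told in electronic energy and a barrier is measured from the reactant at its lowest located minimum, save where something else is named. The calculation places the saddle point at a 17.3 kcal/mol barrier above the reactant at its lowest located minimum, in electronic energy at ωB97M-V/def2-TZVP//B3LYP-D3(BJ)/def2-SVP in the gas phase. Zero-point energy comes next, with a 17.2 kcal/mol barrier above the reactant at its lowest located minimum, in electronic energy with zero-point energy at ωB97M-V/def2-TZVP//B3LYP-D3(BJ)/def2-SVP in the gas phase. Enthalpy brings a 16.6 kcal/mol barrier above the reactant at its lowest located minimum, in enthalpy at ωB97M-V/def2-TZVP//B3LYP-D3(BJ)/def2-SVP in the gas phase. The harmonic free energy stands at a 17.9 kcal/mol barrier above the reactant at its lowest located minimum, in free energy (harmonic, 1 atm) at ωB97M-V/def2-TZVP//B3LYP-D3(BJ)/def2-SVP in the gas phase. At B3LYP-D3(BJ)/def2-SVP in the gas phase, free energy (harmonic, 1 atm) in place of electronic energy moves the barrier, counted from the reactant at its lowest located minimum, by 0.6 kcal/mol: the two values count as about the same. With the low modes treated after Grimme, the saddle point lies at a 17.8 kcal/mol barrier above the reactant at its lowest located minimum, in free energy (low modes after Grimme, 1 atm) at ωB97M-V/def2-TZVP//B3LYP-D3(BJ)/def2-SVP in the gas phase. The standard state of a free energy names the reference pressure or concentration at which every species is counted, and for a dissolved species it is a fixed concentration. On the molar standard state, the harmonic free energy comes to a 17.9 kcal/mol barrier above the reactant at its lowest located minimum, in free energy (harmonic, 1 M) at ωB97M-V/def2-TZVP//B3LYP-D3(BJ)/def2-SVP in the gas phase. The same standard state, with the Grimme treatment of the low modes, brings a 17.8 kcal/mol barrier above the reactant at its lowest located minimum, in free energy (low modes after Grimme, 1 M) at ωB97M-V/def2-TZVP//B3LYP-D3(BJ)/def2-SVP in the gas phase.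

The reactant here is one molecule, and the end of the path offers a zero of its own. Counted from there, the computed saddle point lies at a 17.3 kcal/mol barrier above the minimum at the reactant end of the path, in electronic energy at ωB97M-V/def2-TZVP//B3LYP-D3(BJ)/def2-SVP in the gas phase.

Where does the step lead? The step has a reaction energy that comes to -22.3 kcal/mol between the minima at the two ends of the path, in electronic energy at ωB97M-V/def2-TZVP//B3LYP-D3(BJ)/def2-SVP in the gas phase. The step shows a reaction energy that comes to -22.1 kcal/mol between the minima at the two ends of the path, in electronic energy at B3LYP-D3(BJ)/def2-SVP in the gas phase.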